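I make molecules for a living, so I start with what sits on the atoms that react. In the six-membered ring of `[cH:5]1[cH:7][cH:1][n:11][n:4][cH:2]1`, C1 and C2 each carry one hydrogen, and each stands right next to a ring nitrogen: C1 is bonded to N11, C2 is bonded to N4, and N11 and N4 are bonded to each other. The two remaining ring carbons each carry one hydrogen as well: C7 is bonded to C1, C5 is bonded to C2, and C7 and C5 are bonded to each other. In `CC(C)(C)/[CH:6]=[CH:9]/[N+](=O)[O-]`, the alkene carbon C6 carries the tert-butyl group, and the other alkene carbon, C9, carries the nitro group. Each of these two also carries one hydrogen. The product as drawn is `CC(C)(C)[C@H:6]1[C@@H:1]2[CH:7]=[CH:5][C@@H:2]([N:4]=[N:11]2)[C@@H:9]1[N+](=O)[O-]`.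

The step drawn here, read from left to right, is a Diels-Alder reaction of an azine with an alkene.

Two bonds form, C1-C6 and C2-C9. In the drawn product, C1 and C2 are linked by three bridges of two atoms each: N11 and N4, C7 and C5, C6 and C9. The tert-butyl group stays on C6 and the nitro group stays on C9. N11-N4 rises to a double bond, C5-C7 rises to a double bond, and C6-C9 drops to a single bond. C1-N11, N4-C2, C7-C1 and C5-C2 are single bonds in that drawing.

Now to the calculation. The level is B3LYP-D3(BJ)/def2-SVP in the gas phase and the energies are given in electronic energy, unless something else is named; a barrier is counted from the complex of the two partners. The bond orders are of Wiberg's kind, in the IAO basis.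

The atoms to watch are C1 and C6, and C2 and C9: at 2% of the stretch of the path in which the bonds change the electronic energy at B3LYP-D3(BJ)/def2-SVP in the gas phase is 16.5 kcal/mol above the complex of the two partners, with C1-C6 at 2.61 Å (bond order 0.06), C2-C9 at 2.65 Å (0.04).

Where on this stretch does the transition state lie? The transition state lies at 57% of the stretch of the path in which the bonds change.

How high does that point stand? The calculation finds a 34.5 kcal/mol barrier in electronic energy above the complex of the two partners at B3LYP-D3(BJ)/def2-SVP in the gas phase, and next to it a 34.1 kcal/mol barrier in electronic energy above the complex of the two partners at ωB97M-V/def2-TZVP//B3LYP-D3(BJ)/def2-SVP in the gas phase.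

How far have the bond changes come there? Judged by how far the bond changes have come at the transition state, 48% on average (under 40% early, over 60% late), the transition state is central; the per cent of the stretch says where it lies on the way, which is another measure.

The path runs in one stage.

Back to C1-C6 and C2-C9: at 98% of the stretch of the path in which the bonds change the electronic energy at B3LYP-D3(BJ)/def2-SVP in the gas phase is 12.4 kcal/mol above the complex of the two partners, with C1-C6 at 1.66 Å (bond order 0.89), C2-C9 at 1.68 Å (0.87).

At 98% of that stretch the path is not yet at its end: the energy there lies 7.6 kcal/mol above the minimum at the product end of the path. Next comes a reaction energy of 4.8 kcal/mol in electronic energy between the minima at the two ends of the path at B3LYP-D3(BJ)/def2-SVP in the gas phase. For steps of this kind the more reliable ωB97M-V/def2-TZVP puts the reaction energy about 6 kcal/mol lower than B3LYP-D3(BJ)/def2-SVP does, which would make it about -1 kcal/mol for this step. In electronic energy the step then lies too near zero to be called uphill or downhill.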